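What do I quote as "the barrier" of this step, when several numbers are around?

Begin with the ring of atoms in which the bonds change, and read it off the reaction as drawn: `CC[c:3]1o[cH:4][cH:6][cH:5]1.FC(F)[CH:7]=[O:8]>>CC[C@:3]12O[C@H:4]([CH:6]=[CH:5]1)[O:8][C@@H:7]2C(F)F`. As drawn, from left to right, this step is a hetero-Diels-Alder reaction of a diene with a heterodienophile. Six atoms make up that ring at the transition state: C3, C5, C6 and C4 of the ring that carries the ethyl group, O8 and C7 of the aldehyde. Two bonds form: C3-C7 and C4-O8. C7-O8 drops to a single bond, and C5-C6 rises to a double bond. The transition state is endo, with the difluoromethyl group as the reference group.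

How high does that saddle point stand? Above what is it counted, and in which kind of energy? Let us fix a convention for the count. Unless something else is named, an energy here is an electronic energy at ωB97M-V/def2-TZVP on geometries from B3LYP-D3(BJ)/def2-SVP in the gas phase and a barrier is counted from the separated molecules. On that footing this step has a 16.4 kcal/mol barrier above the separated molecules, in electronic energy at ωB97M-V/def2-TZVP//B3LYP-D3(BJ)/def2-SVP in the gas phase.

Now walk away from the bare electronic energy through the other kinds, keeping the same saddle point and the same zero. Next stands an 18.2 kcal/mol barrier above the separated molecules, in electronic energy with zero-point energy at ωB97M-V/def2-TZVP//B3LYP-D3(BJ)/def2-SVP in the gas phase. The enthalpy of activation is the heat content of the transition state minus that of the starting point, with vibrational and thermal energy counted alongside the electronic energy. In those terms the step has a 17.2 kcal/mol barrier above the separated molecules, in enthalpy at ωB97M-V/def2-TZVP//B3LYP-D3(BJ)/def2-SVP in the gas phase. The kind after that brings a 32.2 kcal/mol barrier above the separated molecules, in free energy (harmonic, 1 atm) at ωB97M-V/def2-TZVP//B3LYP-D3(BJ)/def2-SVP in the gas phase. A different treatment of the low modes leaves us with a 32.4 kcal/mol barrier above the separated molecules, in free energy (low modes after Grimme, 1 atm) at ωB97M-V/def2-TZVP//B3LYP-D3(BJ)/def2-SVP in the gas phase. A change of standard state gives a 30.3 kcal/mol barrier above the separated molecules, in free energy (harmonic, 1 M) at ωB97M-V/def2-TZVP//B3LYP-D3(BJ)/def2-SVP in the gas phase. Its partner is a 30.5 kcal/mol barrier above the separated molecules, in free energy (low modes after Grimme, 1 M) at ωB97M-V/def2-TZVP//B3LYP-D3(BJ)/def2-SVP in the gas phase.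

Every one of these counts from the separated molecules. What does the count look like from the complex that the two partners form? From that zero the step has a 21.2 kcal/mol barrier above the complex of the two partners, in electronic energy at ωB97M-V/def2-TZVP//B3LYP-D3(BJ)/def2-SVP in the gas phase. Beside it stands a 24.2 kcal/mol barrier above the complex of the two partners, in free energy (low modes after Grimme, 1 atm) at ωB97M-V/def2-TZVP//B3LYP-D3(BJ)/def2-SVP in the gas phase.

How far apart do the two zeros lie? Counted from the complex of the two partners the barrier in electronic energy at B3LYP-D3(BJ)/def2-SVP in the gas phase is 7.3 kcal/mol higher than counted from the separated molecules. Keep basis-set superposition in mind: with a double-zeta basis, partners that sit close use each other's basis functions, so the complex and the saddle point both come out a few kcal/mol too low relative to the separated molecules.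

Where does the step lead? The path has a 5.1 kcal/mol reaction energy between the minima at the two ends of the path, in electronic energy at B3LYP-D3(BJ)/def2-SVP in the gas phase. The step has a -0.8 kcal/mol reaction energy between the minima at the two ends of the path, in electronic energy at ωB97M-V/def2-TZVP//B3LYP-D3(BJ)/def2-SVP in the gas phase.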